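Note to self, starting from the drawing, `CC(=O)[C:3]#[N+:2][O-:6].C[Si](C)(C)[C:9]#[CH:1]>>CC(=O)[c:3]1[n:2][o:6][c:9]([Si](C)(C)C)[cH:1]1`: the acetyl group sits directly on C3, the trimethylsilyl group sits directly on C9, and C1 carries one hydrogen. As drawn, from left to right, this step is a 1,3-dipolar cycloaddition of a nitrile oxide to an alkyne. Left side first. The nitrile oxide is `CC(=O)[C:3]#[N+:2][O-:6]`: C3 is triple-bonded to N2, N2 carries the formal plus charge, and O6 at the end of the chain carries the formal minus charge. Its partner is `[CH:1]#[C:9][Si](C)(C)C`, a terminal alkyne with a triple bond between C9 and C1. The right side is one molecule, `CC(=O)[c:3]1[cH:1][c:9]([Si](C)(C)C)[o:6][n:2]1`, with a five-membered ring. The nitrile oxide supplies three of the ring atoms, C3, N2 and O6, and the alkyne supplies the other two, C9 and C1. Nothing is shed: every atom of the two reactants stands in the product. Two bonds are new on the right: C3-C1 forms between the acetyl-bearing carbon and the hydrogen-bearing end of the alkyne, and O6-C9 forms between the oxygen and the silicon-bearing alkyne carbon. C1 now stands between the two ring carbons holding the acetyl and trimethylsilyl groups. C3-N2 is a triple bond on the left and a double bond on the right, and C1-C9 likewise. The formal charges on N2 and O6 are gone on the right. The class is one in which two molecules become one; the two reaction energies told here are taken between the separate, relaxed molecules of the two sides, as the product side's energy less the reactant side's; the level is B3LYP-D3(BJ)/def2-SVP in the gas phase, for geometries and harmonic frequencies too. This step's reaction energy is -79.6 kcal/mol in electronic energy and -75.2 kcal/mol with zero-point energy: a correction of +4.4 kcal/mol. The correction is a change in zero-point energy, the energy that every vibration keeps even at absolute zero: one molecule made from two has more vibrations than the two had together. Over all 22,029 computed steps in which two molecules become one, whatever their class, none larger than 28 non-hydrogen atoms, the correction has a median of +4.5 kcal/mol, and four in five lie between +3.4 kcal/mol and +5.6 kcal/mol; so a step of no known class is estimated by its electronic reaction energy plus 4.5 kcal/mol, with 1.1 kcal/mol as the margin. That count is mostly of cycloadditions, though, and a whole class of any kind can lie outside its margin. Counting this class alone, 231 steps give a median correction of +4.7 kcal/mol, four in five between +3.9 kcal/mol and +5.1 kcal/mol; the step told here stands inside that range. For a further step of the class: add 4.7 kcal/mol to its electronic reaction energy to obtain the one with zero-point energy; margin 0.8 kcal/mol (how far that range reaches from its median); both margins are on the correction between the two kinds of energy, neither on the level's own error. Worked on this step, the rule by the count of molecules gives -75.1 kcal/mol; computed: -75.2 kcal/mol; 0.1 kcal/mol apart, inside the count's margin of 1.1 kcal/mol. The class's rule yields -79.6 kcal/mol plus 4.7 kcal/mol, that is -74.9 kcal/mol, and leaves 0.3 kcal/mol to the computed -75.2 kcal/mol: inside the class's margin of 0.8 kcal/mol; here the coarser rule comes nearer.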